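`O=C([O:6][C@H:10]1[C@H:9]([O:11]C(C)=O)[C@@H:3]([CH2:1]OC(C)=O)[O:8][C@@H:5]([O:2]c2ccc(N(C)C(=O)n3cc(c([nH]c3=O)=O)F)cc2)[C@@H:4]1[F:7])C`

The moving part is the six-membered ring C3-C9-C10-C4-C5-O8 of `O=C([O:6][C@H:10]1[C@H:9]([O:11]C(C)=O)[C@@H:3]([CH2:1]OC(C)=O)[O:8][C@@H:5]([O:2]c2ccc(N(C)C(=O)n3cc(c([nH]c3=O)=O)F)cc2)[C@@H:4]1[F:7])C`. Its only ring oxygen is O8, which joins C3 to C5. Every ring carbon carries a substituent. C3 bears the methylene C1, whose oxygen holds an acetyl group, while C9 and C10 bear acetyl groups through O11 and O6. C4 bears F7. C5 is bonded to both O8 and O2, and O2 leads out to a benzene ring. At the opposite position of that benzene ring sits a nitrogen with a methyl group and a carbonyl group, and this carbonyl is attached to a nitrogen of a second six-membered ring. That outer ring holds a further nitrogen, two ring carbonyl groups and a fluorine. The motion is a tetrahydropyran ring moving out of its chair. The benzene ring and everything beyond it hang from C5 as one long arm, and the acetyl groups hang from the other side of the ring. The neural network potential OrbMol v2 produced the energies and coordinates. The drawing leaves several matters open. Which position does each of the substituents take in the starting chair? Which shape does the ring reach at the end of the step? How deep is the puckering at each of the three points? What does the passage cost, and does the step end above or below its start? C1 on C3 is equatorial, O11 on C9 is equatorial, O6 on C10 is equatorial, F7 on C4 is equatorial and O2 on C5 is equatorial in the starting chair. The two minima are a chair and a twist-boat. The potential approximates ωB97M-V in def2-TZVPD. At the top of the barrier the ring's puckering amplitude comes to 0.53 Å; it is 0.57 Å in the chair and 0.69 Å in the twist-boat. Numbers mean gas-phase electronic energy, measured from the starting minimum, unless said otherwise. The ring makes a climb of 4.2 kcal/mol in electronic energy to the saddle point, and the same passage carries a barrier of 4.6 kcal/mol in free energy at 298 K, low modes after Grimme. The barrier is that of one initial conformer. The step ends 3.6 kcal/mol below its start in electronic energy. In free energy at 298 K, the end minus the start is -2.6 kcal/mol. The ring in the twist-boat faces 7.8 kcal/mol in electronic energy for the reverse step. The step ends before the other chair, which was not calculated.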